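Both sides of this step carry the same skeleton: a triazine ring with a trimethoxyphenyl group and a methylphenyl group on neighbouring carbons, and an acylated amino group on its remaining carbon. At the far end of the acyl chain sits a dithiocarbamate whose nitrogen belongs to a piperazine ring with a methyl group on its other nitrogen. Here is the molecule, the same drawing at start and end: `COc1cc(-c2n[c:1]([NH:5][C:2]([CH2:3]SC(=S)N3CCN(C)CC3)=[O:4])nnc2-c2ccc(C)cc2)cc(OC)c1OC`. A neural network potential named OrbMol v2 yielded energies and geometries. Now read the labels. C1 is the triazine carbon, and N5 holds C1, H5 and the carbonyl carbon C2. C2 holds O4 and the methylene C3, and C3 leads through sulfur to the dithiocarbamate. The step is a turn around the carbon-nitrogen bond of an N-aryl amide. The triazine and its aryl rings travel on one end of that bond, and the sulfur chain travels on the other.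

The drawing leaves several things open. Which group on N5 sits beside O4 in each form? How far does C2-N5 stretch on the way over, and does N5 keep its shape at the top? Does the carbonyl take part? What does the passage cost, and do the two forms end level?

Start with the arrangement around the bond. In the form it leaves C1 stands on the side of O4, and in the form it reaches H5 does. The torsion angle O4-C2-N5-C1 moves from about 5° in the form it leaves to -67° in the transition state and to about -175° in the form it reaches. The dihedral angle O4-C2-N5-H5 is about 180° in the form it leaves, 77° at the saddle and about 10° in the form it reaches. At the saddle point both groups on N5 lean toward O4, one on each face of the carbonyl plane.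

Then look at the bond itself and its nitrogen. In the form it leaves C2-N5 is 1.38 Å, at the saddle point 1.45 Å, in the form it reaches 1.39 Å. At the saddle point the total of the bond angles around N5 comes to about 350°; it is 359° in the form it leaves and 360° in the form it reaches. The carbon end comes next, with the same three points. C2-O4 is 1.20 Å in the form it leaves, 1.19 Å in the transition state and 1.21 Å in the form it reaches. C2-C3 is 1.52 Å in the form it leaves, 1.51 Å in the transition state and 1.52 Å in the form it reaches. C2-C3 turns as well on the way. The sulfur chain goes along with C3 through all of this. OrbMol v2 stands in for ωB97M-V in def2-TZVPD. Now for the energies. The scale is gas-phase electronic energy, from the starting minimum. The passage over the top costs a 10.3 kcal/mol barrier. The path began from a single initial conformer. The end lies at 0.0 kcal/mol against the start, which counts as level. Only one of the two ways over the top was computed.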